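Two bonds have to be made in `O=[C:8]=[C:2](F)F.CC[C:5]#[C:7]C1CCC1>>CC[C:5]1=[C:7](C2CCC2)[C:2](F)(F)[C:8]1=O`: C2-C7 and C8-C5. Nothing is broken outright: C2-C8 drops to a single bond, and C5-C7 goes from a triple to a double bond. Check each atom before taking the drawing on trust. C8 is the ketene carbon that carries the oxygen, and C2 carries the two fluorines. C5 carries the ethyl group, and C7 carries the cyclobutyl ring. Each of the four carbons gets one new partner. The alkyne has two different ends, so the pairing needs reading with care: C2 goes to C7, and C8 goes to C5. The oxygen stays on C8 as a carbonyl group, and both fluorines stay on C2. The product as drawn holds a new four-membered ring, the second in the molecule beside the cyclobutyl ring. The step drawn here, read from left to right, is a [2+2] cycloaddition of a ketene with an alkyne to a cyclobutenone.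

C2-C7 and C8-C5 are the two bonds to watch. Unless something else is named, barriers are counted from the complex of the two partners and given in electronic energy, in the gas phase, at B3LYP-D3(BJ)/def2-SVP. By bond order is meant the Wiberg bond order in the IAO basis.

Where on the way does the transition state lie? The transition state is reached at 15% of the stretch of the path in which the bonds change. What do C2-C7 and C8-C5 measure there? Once 15% of the stretch of the path in which the bonds change lies behind, the electronic energy at B3LYP-D3(BJ)/def2-SVP in the gas phase has come to 4.2 kcal/mol above the complex of the two partners; C2-C7 measures 2.76 Å (bond order 0.07), C8-C5 measures 1.96 Å (0.34). How high is the barrier? The calculation arrives at a barrier that comes to 4.2 kcal/mol in electronic energy above the complex of the two partners at B3LYP-D3(BJ)/def2-SVP in the gas phase. Beside it stands a barrier that comes to 5.9 kcal/mol in electronic energy above the complex of the two partners at ωB97M-V/def2-TZVP//B3LYP-D3(BJ)/def2-SVP in the gas phase.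

Which of C2-C7 and C8-C5 has come further at the transition state? At the transition state, C2-C7 is less advanced than C8-C5. How far have the two forming bonds come by then? The two forming bonds have made 19% of their change in bond order at the transition state, on average: by that measure (under 40% early, over 60% late) it is early; where it lies on the way, in per cent of the stretch, is another measure.

Do C2-C7 and C8-C5 change together along the path, or one after the other? Along the path C2-C7 lags behind C8-C5. At which point of the stretch does each reach the midpoint of its change? C8-C5 is half changed at 20% of the stretch of the path in which the bonds change, and C2-C7 is half changed at 69% of that stretch. The path runs in two stages through a single transition state, with no minimum between them.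

What does C2-C7 show at a point between, with C8-C5 beside it? Once 49% of the stretch of the path in which the bonds change lies behind, the electronic energy at B3LYP-D3(BJ)/def2-SVP in the gas phase has come to 0.4 kcal/mol below the complex of the two partners; C2-C7 measures 2.52 Å (bond order 0.27), C8-C5 measures 1.57 Å (0.77). And what has become of C2-C7 and C8-C5 at the close of that stretch? Once 100% of that stretch lies behind, the energy has come to -36.7 kcal/mol; C2-C7 measures 1.63 Å (bond order 0.89), C8-C5 measures 1.48 Å (1.00). Careful: the point at 100% of that stretch is not the path's end: its energy stands 31.9 kcal/mol above the minimum at the product end of the path. The step as a whole carries a reaction energy of -68.6 kcal/mol in electronic energy between the minima at the two ends of the path at B3LYP-D3(BJ)/def2-SVP in the gas phase.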